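`COC(=O)[C:5]1=[C:4](C(C)C)[N:6](C)[C:3](=[O:1])[C:2]1=[O:10]>>COC(=O)[C:5](/[C:4](C(C)C)=[N:6]/C)=[C:2]=[O:10].[C-:3]#[O+:1]`

`COC(=O)[C:5]1=[C:4](C(F)(F)F)[N:6](C)[C:3](=[O:1])[C:2]1=O>>COC(=O)[C:5](/[C:4](C(F)(F)F)=[N:6]/C)=[C:2]=O.[C-:3]#[O+:1]`

The two reactions drawn here belong to one class: read from left to right, each is a loss of carbon monoxide from a pyrrole-2,3-dione to an imidoylketene.

One swap separates the two drawings: the isopropyl member has an isopropyl group on C4, the trifluoromethyl member has a trifluoromethyl group there, and nothing else differs. The starting material in both is a five-membered ring of N6, C3, C2, C5 and C4. N6 carries a methyl group. C3 is the amide carbonyl, with O1 on it, and C2 is the ketone carbonyl right beside it. C5 carries a methyl ester, and C5-C4 is the ring's carbon-carbon double bond.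

Two bonds break: N6-C3 and C3-C2. That cuts C3 out of the ring with O1 still attached, and no new bond forms between separate atoms. The remaining changes are in bond order. C3-O1 rises to a triple bond, N6-C4 rises to a double bond, C5-C4 drops to a single bond and C2-C5 rises to a double bond.

Where the swapped group sits: C4 belongs to neither broken bond, but it is bonded directly to N6, one end of N6-C3, and both of its ring bonds change order.

Products, two in each reaction: carbon monoxide, from C3 and O1, and an open-chain imidoylketene. In that chain, C2 is the ketene carbon on C5, C5 keeps the methyl ester, and C4 keeps the swapped group as the imine carbon, with the methyl group on N6.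

A barrier means, for both members, the height above the reactant at its lowest located minimum; no lower barrier is named where the two lie within 1.0 kcal/mol; every barrier below is computed at B3LYP-D3(BJ)/def2-SVP in the gas phase; the geometries come from B3LYP-D3(BJ)/def2-SVP for both kinds of energy, the harmonic frequencies from the same level; for the free energies every molecule counts as an ideal gas at 1 atm and 298.15 K.

The isopropyl member's barrier stands at 49.7 kcal/mol and the trifluoromethyl member's at 43.3 kcal/mol in electronic energy, a gap of 6.4 kcal/mol with the trifluoromethyl member as the lower.

In free energy the calculation gives 45.5 kcal/mol for the isopropyl member and 39.3 kcal/mol for the trifluoromethyl member; the trifluoromethyl member's is the lower by 6.2 kcal/mol.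

The barriers move by -4.2 kcal/mol for the isopropyl member and by -4.0 kcal/mol for the trifluoromethyl member between electronic energy and free energy; the gap, the trifluoromethyl member's barrier less the isopropyl member's, goes from -6.4 kcal/mol to -6.2 kcal/mol: a move of 0.2 kcal/mol.

Over 218 counted pairs, made of 155 reactions of this class, the same change of the kind of energy moves a barrier by 4.6 kcal/mol in the median and a pair's gap by 0.3 kcal/mol, sizes without sign; eight of ten gaps move by 0.7 kcal/mol or less; counted over the 152 pairs whose gap is called in electronic energy: the same order in free energy in 146, the other order in none, too close to call in 6; the count takes in this pair too.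

As for a further pair of this class, the gap in electronic energy carries over to free energy as it is, within 0.7 kcal/mol in eight cases of ten; a single barrier is another matter: its median move, 4.6 kcal/mol, is at least twice the gap's, 0.3 kcal/mol; none of these numbers says how accurate the harmonic treatment is.

This pair's own move of the gap, 0.2 kcal/mol, lies within the 0.7 kcal/mol that covers eight cases of ten; the trifluoromethyl member has the lower barrier in electronic energy and in free energy alike: the order holds.

How often such an estimate holds was counted on some computed cases of the class; for further cases it may hold less often.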